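`CN(C)C(=O)[C@]1(C)C[C@@H:8]2[N:1]=[N:6][C@@:3]1(C)[N:4]=[N:2]2`

C3-N4 and N2-C8 have to break in `CN(C)C(=O)[C@]1(C)C[C@@H:8]2[N:1]=[N:6][C@@:3]1(C)[N:4]=[N:2]2>>CN(C)C(=O)[C@]1(C)C[CH:8]=[N:1][N:6]=[C:3]1C.[N:2]#[N:4]`, and the drawing marks no bond to be made between atoms that are not already joined.

As drawn, from left to right, this step is a retro-Diels-Alder loss of dinitrogen from the bicyclic adduct of an azine and an alkene.

The reactant has two bridgehead carbons, C3 and C8, joined by three bridges of two atoms each. One bridge is the double-bonded nitrogen pair N1 and N6, with N1 on C8 and N6 on C3. The second is the double-bonded nitrogen pair N2 and N4, with N2 on C8 and N4 on C3. The third is all carbon: a methylene group on C8 and a quaternary carbon on C3. Beyond its ring bonds, C8 carries one hydrogen and C3 carries a methyl group. The quaternary carbon carries a methyl group and the dimethylamide group, attached through the carbonyl carbon.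

With C3-N4 and N2-C8 broken, N4 and N2 leave as dinitrogen, and N4-N2 rises to a triple bond. The organic product is a six-membered ring of four carbons and two nitrogens: C3-N6 rises to a double bond, C8-N1 rises to a double bond, and N1-N6 drops to a single bond. C8 now bears one hydrogen and a double bond to N1, and C3 bears its methyl group and a double bond to N6.

Electronic energies in the gas phase, barriers from the reactant at its lowest located minimum; both levels on geometries from B3LYP-D3(BJ)/def2-SVP.

This step's barrier is 11.5 kcal/mol at M06-2X/def2-TZVP and 12.6 kcal/mol at ωB97M-V/def2-TZVP: it moves by +1.1 kcal/mol.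

The class's own record, 376 steps computed alike: a median move of +1.3 kcal/mol, eight of ten from +1.2 kcal/mol to +1.5 kcal/mol: this step lies under the lower end of that span.

To estimate the barrier at ωB97M-V/def2-TZVP of a next step computed alike, take its barrier at M06-2X/def2-TZVP, add the median of the class and keep 0.2 kcal/mol as allowance; eight of ten or more of the counted steps lay inside.

Taken as it is, this step's barrier at M06-2X/def2-TZVP misses the one at ωB97M-V/def2-TZVP by 1.1 kcal/mol; with the median added the sum reads 12.8 kcal/mol and misses by 0.2 kcal/mol: within the allowance; that allowance is the span's longer side from the median: a step can lie beyond the end nearer the median and within the allowance.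

The 376 steps counted include this step.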